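On the labelled scheme `CCC[C:7]1=[C:5](C)[N:4](C)[C:6](=[O:2])[C:8]1=O>>CCC[C:7](/[C:5](C)=[N:4]/C)=[C:8]=O.[C-:6]#[O+:2]`, the groups at the reacting atoms can be read off directly: a methyl group sits on N4, a second methyl group on C5 and a propyl group on C7, while C6 and C8 carry no carbon substituent outside the ring and each bears a carbonyl oxygen, labelled O2 in the case of C6. The reactant `CCC[C:7]1=[C:5](C)[N:4](C)[C:6](=[O:2])[C:8]1=O` is a five-membered ring made of N4, C5, C7, C8 and C6, closed by the bond from C6 back to N4. C6 stands between N4 and C8, so the two carbonyl carbons are neighbours. The methyl group on C5 and the propyl group on C7 stand on the two ends of the ring double bond. As drawn, from left to right, this step is a loss of carbon monoxide from a pyrrole-2,3-dione to an imidoylketene. The products are `CCC[C:7](/[C:5](C)=[N:4]/C)=[C:8]=O` and `[C-:6]#[O+:2]`, so one molecule goes in and two come out. Two ring bonds break, N4-C6 and C6-C8, and the ring is opened as C6 and O2 leave as carbon monoxide. No bond forms between atoms that are unbonded in the reactant: every other change is a change of order among atoms already joined. N4-C5 rises to a double bond, and the methyl groups on N4 and C5 stay in place on this imine unit. C8-C7 rises to a double bond, and C8 with its remaining oxygen becomes the central carbon of the ketene unit. C7-C5 drops to a single bond, which now links the imine unit to the ketene unit. C6 and O2, doubly bonded in the reactant, are triply bonded in the drawn carbon monoxide, with a formal negative charge on C6 and a formal positive charge on O2. N4 changes from a ring nitrogen with three carbon neighbours, C5, C6 and its methyl carbon, to an imine nitrogen with two. C8 changes from a ring carbonyl carbon with neighbours C6 and C7 to a ketene carbon bonded to C7 and its oxygen alone. C7 keeps C5, C8 and the propyl group as its three neighbours. Counted from the minimum at the reactant end of the path, the energies are electronic, at B3LYP-D3(BJ)/def2-SVP in the gas phase; how far a bond has come is measured by the share made of its change in Wiberg bond order from end to end of the path. The barrier comes to 51.5 kcal/mol, the reaction energy to +42.6 kcal/mol. The saddle point has N4-C6 at 2.11 Å (bond order 0.31) and C6-C8 at 2.37 Å (bond order 0.19). 77%: so far, on the mean, the two breaking bonds have come at the saddle point; over 182 steps of the class, computed alike, the median is 74%, and the middle eight tenths run from 71% to 77%: this step lies at the upper edge of that span, within a point of its end. Halved at the median of their reaction energies, +37.8 kcal/mol, these steps show a median of 73% at the saddle points of the less uphill half and of 75% in the other half: in this class the bonds have come less far at the saddle points of the less uphill steps; this step is of the more uphill half. Three classes, computed alike and ordered by their median reaction energies, each with that median and, behind it, the median of how far the bonds have come at its saddle points: a 1,3-dipolar cycloaddition of a nitrile sulfide to an alkyne, 382 steps: -75.1 kcal/mol, 18%; a propargyl Claisen-type [3,3]-sigmatropic rearrangement to an allene, 190 steps: -24.2 kcal/mol, 38%; this step's class, 182 steps: +37.8 kcal/mol, 74%. Within 3 points of the median of this step's class: there lie eight of ten or more of its steps, and so much a next step of the class has to allow for; less far the less uphill that next step is. With the geometries unchanged, a better level, ωB97M-V/def2-TZVP, gives this step a reaction energy of +34.1 kcal/mol. At ωB97M-V/def2-TZVP the median reaction energy for this step's class would be about +29 kcal/mol in place of +37.8 kcal/mol. At ωB97M-V/def2-TZVP the median reaction energy for the 1,3-dipolar cycloaddition of a nitrile sulfide to an alkyne would be about -83 kcal/mol in place of -75.1 kcal/mol.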